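`CC(C)([Si](C)(C)C)[CH:5]=[O+:2][BH3-:6]`

Reading the drawing group by group. C5 is the carbonyl carbon of an aldehyde: it carries one hydrogen, and its other neighbour is a quaternary carbon bearing two methyl groups and a trimethylsilyl group. O2 is the carbonyl oxygen, and it is bound to B6, a boron with three hydrogens, one of them named H6. Formal charges as drawn: plus on O2, minus on B6. H6, B6, O2 and C5 are joined in a row, with H6 at one end and C5 at the other, and H6 has no bond to C5 yet.

The step: `CC(C)([Si](C)(C)C)[CH:5]=[O+:2][BH3-:6]>>CC(C)([Si](C)(C)C)[CH2:5][O:2][BH2:6]`

The left side is the Lewis adduct of this aldehyde and borane, one neutral molecule overall. A single hydrogen moves inside it: B6-H6 breaks, H6-C5 forms, and C5-O2 drops to a single bond. What is new in the product, an alkoxyborane, is the carbon-hydrogen bond at C5, which now bears two hydrogens; B6 now bears two hydrogens as well, and neither O2 nor B6 has a formal charge.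

44 reactions that we have computed ourselves make up a card (the numbers of one class's reactions, counted together) of this reaction's class: each is, as drawn, a hydride shift from boron to carbon in the Lewis adduct of a borane and a carbonyl compound; they all start from the adduct of formaldehyde, an aldehyde whose formyl group stands on a saturated carbon, methyl glyoxylate, or a ketone, and borane or dimethylborane, and have their barrier counted from that adduct, not from the free reactants. Energies are electronic energies at ωB97M-V/def2-TZVP//B3LYP-D3(BJ)/def2-SVP in the gas phase; a barrier counts from the minimum at the reactant end of the path. Eight of ten barriers of the card lie between 11.0 kcal/mol and 14.8 kcal/mol; the median is 13.2 kcal/mol. The card's test on itself: each member is left out in turn and given the median of the others; the mean absolute error is 1.1 kcal/mol, and 82% of the estimates lie within two kcal/mol. For this reaction the estimate, the median of the other members, is 13.2 kcal/mol. Computed for this reaction itself, the barrier is 13.2 kcal/mol. That lies inside the span of the card's middle eight tenths. Estimate and calculation agree to the tenth, where the card's mean error is 1.1 kcal/mol. At the saddle point, for H6-C5 eight of ten of the card's reactions have 1.95 Å to 2.12 Å, the card estimates 2.06 Å, and the calculation gives 2.05 Å; for B6-H6 eight of ten of the card's reactions have 1.24 Å to 1.26 Å, the card estimates 1.24 Å, and the calculation gives 1.25 Å.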